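`N#C[C:1]#[N+:4][O-:9].CO[C:6]1=[CH:5]CCCC1=O>>CO[C@:6]12C(=O)CCC[C@H:5]1[O:9][N:4]=[C:1]2C#N`

`N#C[C:1]#[N+:4][O-:9].C[C:6]1=[CH:5]CCCC1=O>>C[C@:6]12C(=O)CCC[C@H:5]1[O:9][N:4]=[C:1]2C#N`

Each of the two reactions drawn here, read from left to right, is a 1,3-dipolar cycloaddition of a nitrile oxide to an alkene.

In the methoxy member and the methyl member alike, the nitrile oxide is the same molecule: C1 carries a cyano group and is triple-bonded to N4, and N4 carries O9, with a positive formal charge on N4 and a negative one on O9. The alkene partner in each is a six-membered cyclic ketone whose ring holds the double bond C6-C5. C6 is bonded directly to the carbonyl carbon, C5 carries one hydrogen, and three methylene groups link C5 back to the carbonyl carbon. Two bonds form in both reactions, C1-C6 and O9-C5. C6-C5 drops to a single bond, and C1-N4, triple in the nitrile oxide, is drawn double in the product. Neither partner sheds an atom. The one group that is changed stands on C6, an atom that gains a bond: a methoxy group, attached through its oxygen, in the methoxy member, and a methyl group in the methyl member. Each product is a bicycle, in which a five-membered ring of C1, N4, O9, C5 and C6 is fused to the six-membered ketone ring at C6 and C5. The cyano group stays on C1, and C6 and C5 are stereocentres as drawn.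

All barriers here are electronic energies in the gas phase; for either member a barrier is the height above the separated molecules; a gap is called only where it is larger than 1.0 kcal/mol; each structure is the one optimised at B3LYP-D3(BJ)/def2-SVP, whatever the level of its energy.

The methoxy member's barrier stands at 10.3 kcal/mol and the methyl member's at 9.4 kcal/mol at B3LYP-D3(BJ)/def2-SVP: 0.9 kcal/mol apart, and so too close to call.

At ωB97M-V/def2-TZVP, the methoxy member has a barrier of 15.2 kcal/mol and the methyl member one of 12.7 kcal/mol, a gap of 2.5 kcal/mol with the methyl member as the lower.

From B3LYP-D3(BJ)/def2-SVP to ωB97M-V/def2-TZVP the methoxy member's barrier moves by +4.9 kcal/mol and the methyl member's by +3.3 kcal/mol; the gap, the methyl member's barrier less the methoxy member's, goes from -0.9 kcal/mol to -2.5 kcal/mol: a move of 1.6 kcal/mol.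

Over 781 counted pairs, made of 884 reactions of this class, 4.8 kcal/mol is the median size of a barrier's move and 0.3 kcal/mol that of a gap's; eight of ten gaps move by 0.6 kcal/mol or less; among the 445 pairs with a called gap at B3LYP-D3(BJ)/def2-SVP the order is the same at ωB97M-V/def2-TZVP for 409, the other way round for none and too close to call for 36; this pair is one of those counted.

Should a further pair of this class come up, take the gap at B3LYP-D3(BJ)/def2-SVP as the estimate of the gap at ωB97M-V/def2-TZVP, usually to within 0.6 kcal/mol; the barriers themselves move at least twice as far: 4.8 kcal/mol in the median against 0.3 kcal/mol; what is counted is what the change of level does to a pair's gap, not the error of either level.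

This pair's own move of the gap, 1.6 kcal/mol, lies beyond the 0.6 kcal/mol that covers eight cases of ten; the order of the two is too close to call at B3LYP-D3(BJ)/def2-SVP and called at ωB97M-V/def2-TZVP, with the methyl member the lower.

How often such an estimate holds was counted on some computed cases of the class; for further cases it may hold less often.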